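`COC[C:6](=[N:8]\C)/[CH:4]=[C:2](/C)[CH3:3]`

The question is how high the barrier of this step stands, and what that number becomes in each kind of energy.

In the reactant, C6 carries a methoxymethyl group and is double-bonded to N8, which carries a methyl group. C4 bears one hydrogen and links C6 to C2. C2 carries two methyl groups, and one of them is C3, which holds H3. The reaction as drawn is `COC[C:6](=[N:8]\C)/[CH:4]=[C:2](/C)[CH3:3]>>COC/[C:6]([NH:8]C)=[CH:4]/[C:2](C)=[CH2:3]`.

As drawn, from left to right, this step is a [1,5] sigmatropic shift of hydrogen from a methyl group, cis to the imine carbon and facing the lone pair of nitrogen, to the nitrogen of a 1-azadiene, giving a dienamine.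

The H3-N8 bond forms and the H3-C3 bond breaks. C3-C2 rises to a double bond and C4-C6 rises to a double bond, while C2-C4 drops to a single bond and C6-N8 drops to a single bond.

The forecaster reasoned that a carbon-hydrogen bond would have to stretch substantially before the new bond began to pay back. The forecaster thought that the lone pair on N8 would accept the hydrogen well and that the strong new nitrogen-hydrogen bond would help. The forecaster assumed that polarization of the imine toward nitrogen would give the moving hydrogen partial protonic character. The forecaster judged that the methyl group on C2 and the methoxymethyl group on C6 would barely alter the electronics.

The forecaster reasoned that the step would trade a carbon-nitrogen double bond and a carbon-hydrogen bond for a carbon-carbon double bond and a nitrogen-hydrogen bond. It thought that an imine would lie below its enamine tautomer. It expected a further cost from turning a trisubstituted alkene into a terminal methylene. The forecaster concluded that conjugation of the nitrogen lone pair with the new diene would repay part of this and that the step would be uphill.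

Now the calculation. What follows is electronic energy at ωB97M-V/def2-TZVP on geometries from B3LYP-D3(BJ)/def2-SVP in the gas phase, with each barrier counted from the reactant at its lowest located minimum, wherever nothing else is named.

The calculation gives a barrier that comes to 27.1 kcal/mol in electronic energy above the reactant at its lowest located minimum at ωB97M-V/def2-TZVP//B3LYP-D3(BJ)/def2-SVP in the gas phase. The blind forecast of 33.0 kcal/mol for the barrier in electronic energy above the reactant at its lowest located minimum at ωB97M-V/def2-TZVP//B3LYP-D3(BJ)/def2-SVP in the gas phase came out 5.9 kcal/mol too high.

Next in line comes a barrier that comes to 24.6 kcal/mol in electronic energy with zero-point energy above the reactant at its lowest located minimum at ωB97M-V/def2-TZVP//B3LYP-D3(BJ)/def2-SVP in the gas phase. For the saddle point and the reactant, the following kind of energy yields a barrier that comes to 24.0 kcal/mol in enthalpy above the reactant at its lowest located minimum at ωB97M-V/def2-TZVP//B3LYP-D3(BJ)/def2-SVP in the gas phase.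

The free energy of activation is the free energy of the saddle point minus that of the reactant minimum, the quantity that enters the rate of the step.

Here the step has a barrier that comes to 26.0 kcal/mol in free energy (harmonic, 1 atm) above the reactant at its lowest located minimum at ωB97M-V/def2-TZVP//B3LYP-D3(BJ)/def2-SVP in the gas phase. Treating the low modes after Grimme leads to a barrier that comes to 25.4 kcal/mol in free energy (low modes after Grimme, 1 atm) above the reactant at its lowest located minimum at ωB97M-V/def2-TZVP//B3LYP-D3(BJ)/def2-SVP in the gas phase. Changing the standard state yields a barrier that comes to 26.0 kcal/mol in free energy (harmonic, 1 M) above the reactant at its lowest located minimum at ωB97M-V/def2-TZVP//B3LYP-D3(BJ)/def2-SVP in the gas phase. The same change, applied to the Grimme treatment, yields a barrier that comes to 25.4 kcal/mol in free energy (low modes after Grimme, 1 M) above the reactant at its lowest located minimum at ωB97M-V/def2-TZVP//B3LYP-D3(BJ)/def2-SVP in the gas phase.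

The step leads to the dienamine `C=C(C)/C=C(/COC)NC`. The path ends with a reaction energy that comes to -0.1 kcal/mol in electronic energy between the minima at the two ends of the path at ωB97M-V/def2-TZVP//B3LYP-D3(BJ)/def2-SVP in the gas phase. The same path also shows a reaction energy that comes to -0.9 kcal/mol in electronic energy between the minima at the two ends of the path at B3LYP-D3(BJ)/def2-SVP in the gas phase. The two species have a reaction energy that comes to 0.5 kcal/mol in electronic energy between the reactant and the product, each at its lowest located minimum at ωB97M-V/def2-TZVP//B3LYP-D3(BJ)/def2-SVP in the gas phase. The blind forecast of 5.0 kcal/mol for the reaction energy in electronic energy between the reactant and the product, each at its lowest located minimum at ωB97M-V/def2-TZVP//B3LYP-D3(BJ)/def2-SVP in the gas phase came out 4.5 kcal/mol too high.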